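Which groups sit on the reacting atoms? The reaction as drawn is `COC(OC)[C:6]#[N+:8][S-:9].FC(F)(F)[C:3]#[CH:2]>>COC(OC)[c:6]1[n:8][s:9][c:3](C(F)(F)F)[cH:2]1`.

The step drawn here, read from left to right, is a 1,3-dipolar cycloaddition of a nitrile sulfide to an alkyne.

What is each molecule? In the nitrile sulfide `COC(OC)[C:6]#[N+:8][S-:9]` the reacting atoms form a chain of three. C6 is triple-bonded to N8, and N8 is bonded to S9. N8 carries the formal positive charge and S9 the formal negative charge. On C6 sits a dimethoxymethyl group, a carbon that bears one hydrogen and two methoxy groups. N8 and S9 carry no substituent.

The alkyne `FC(F)(F)[C:3]#[CH:2]` has its triple bond between C2 and C3. C2 is the terminal carbon and bears a hydrogen; C3 bears the trifluoromethyl group.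

What stands next to the reacting atoms? The two methoxy oxygens are attached to the carbon bonded to C6. The three fluorine atoms are attached to the carbon bonded to C3.

Which bonds change? Two bonds form. C6-C2 joins the carbon of the nitrile sulfide to the hydrogen-bearing carbon of the alkyne, and S9-C3 joins the sulfur to the carbon with the trifluoromethyl group. C6-N8 and C2-C3, both triple in the reactants, are ring bonds in the product. No bond breaks, and every atom of the two molecules stays in the product.

What is new in the product? `COC(OC)[c:6]1[n:8][s:9][c:3](C(F)(F)F)[cH:2]1` holds one new ring of five atoms, an isothiazole, in which nitrogen and sulfur are bonded to each other. C6 keeps the dimethoxymethyl group, C3 the trifluoromethyl group and C2 its hydrogen, and the formal charges on N8 and S9 are gone.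

The geometries come from B3LYP-D3(BJ)/def2-SVP; the barriers, electronic energies in the gas phase, count from the complex of the two partners. Counted from the separated molecules this step's barrier at B3LYP-D3(BJ)/def2-SVP is negative, -0.1 kcal/mol: the two first bind to a complex 7.5 kcal/mol below them, and the saddle point still lies below where they started; so the barriers here count from that complex. One caution: in a basis of this size each partner borrows the other's basis functions once the two are close, which lowers the complex and the transition state by a few kcal/mol against the separated molecules (basis-set superposition). This step's barrier reads 7.4 kcal/mol at B3LYP-D3(BJ)/def2-SVP and 7.6 kcal/mol at B3LYP-D3(BJ)/def2-TZVP, a move by +0.2 kcal/mol. In its class, 363 steps computed alike, the same change comes to +0.5 kcal/mol in the median and to between -0.4 kcal/mol and +1.0 kcal/mol in eight of ten: this step lies inside that span. A small median move, +0.5 kcal/mol: what counts on a next step of this class computed alike is the allowance, 0.9 kcal/mol around the barrier at B3LYP-D3(BJ)/def2-SVP with the median added: it held in eight of ten or more of these steps. For this step the sum is 7.9 kcal/mol and the barrier at B3LYP-D3(BJ)/def2-TZVP 7.6 kcal/mol: 0.3 kcal/mol apart, within the allowance; without the median added the miss is 0.2 kcal/mol; this step is itself among the 363 steps counted.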